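`C=[CH:8][N:9](C)[CH:2](O)[OH:3]`

The ring in which the bonds change consists of four reacting atoms at the saddle point, C2, N9, C8 and O3, and the step is drawn as `C=[CH:8][N:9](C)[CH:2](O)[OH:3]>>C/[N:9]=[CH:2]/O.C=[CH:8][OH:3]`. In this step a carbon-oxygen bond forms, a carbon-nitrogen bond breaks, a carbon-oxygen bond breaks and a carbon-nitrogen single bond becomes a double bond; the steps of its class, steps that start from one molecule, taken from two public data sets and computed anew, all share this pattern of bonds between the same elements. For the class it counts which bonds change and which of them share an atom, nothing else in the molecule; no member has more than 10 non-hydrogen atoms. The reactant `C=[CH:8][N:9](C)[CH:2](O)[OH:3]` is one uncharged molecule built round the tertiary nitrogen N9, which bears three carbon substituents: a methyl group, the vinyl carbon C8 and the carbon C2. C8 carries one hydrogen and is doubly bonded to a methylene end. C2 is a saturated carbon with one hydrogen and two hydroxyl groups, and the oxygen of one of these hydroxyl groups is O3. As drawn, O3 and C8 stand three bonds apart, along the chain O3, C2, N9, C8. In the step, C8-O3 forms and N9-C8 breaks. C2-O3 breaks as well, and C2-N9 rises to a double bond. One molecule gives two. The first product, `C=[CH:8][OH:3]`, is vinyl alcohol, in which C8 now bears the hydroxyl oxygen O3 in place of nitrogen. The second product, `C/[N:9]=[CH:2]/O`, has a new double bond between C2 and N9, with C2 bearing one hydroxyl group and one hydrogen, and N9 bearing the methyl group as its sole substituent. In this class one molecule passes through the saddle point; level, geometries and harmonic frequencies: B3LYP-D3(BJ)/def2-SVP, gas phase; both barriers count from the minimum at the reactant end of the path. The zero-point energy is the vibrational energy left at absolute zero; the saddle point's share less the starting point's is added to the electronic barrier. With zero-point energy the barrier of this step reads 75.1 kcal/mol, in electronic energy 78.5 kcal/mol: they differ by the correction, -3.4 kcal/mol. 134 steps of the class are counted: their median correction is -3.2 kcal/mol, and four of five run from -4.0 kcal/mol to -2.3 kcal/mol; this step's correction lies inside that range. A margin of 0.9 kcal/mol around the electronic barrier less 3.2 kcal/mol took in at least four in five of these steps: keep it for a further step. Here: 75.3 kcal/mol with the median correction, 75.1 kcal/mol by the calculation: 0.2 kcal/mol apart, inside the margin.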